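How far along its path does the saddle point of this step lie, and does the step go with its class?

In `O=[N+]([O-])c1ccc(-[n:7]2[n:5][n:3][c:1](-c3ccccc3)[n:6]2)cc1`, C1 bears a phenyl group and N7 bears a phenyl ring that carries a nitro group para to N7. N3, N5 and N6 bear no substituent, and no hydrogen stands on any of the five reacting atoms. The neighbours of C1 in the ring are N3 and N6, and the neighbours of N7 in the ring are N5 and N6. The nitro group stands on the aryl ring of N7, on none of the reacting atoms. The reaction as drawn is `O=[N+]([O-])c1ccc(-[n:7]2[n:5][n:3][c:1](-c3ccccc3)[n:6]2)cc1>>O=[N+]([O-])c1ccc([N-:7][N+:6]#[C:1]c2ccccc2)cc1.[N:5]#[N:3]`.

As drawn, from left to right, this step is a loss of dinitrogen from a 2,5-disubstituted tetrazole to a nitrile imine.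

The left side is one molecule, and its central ring is the tetrazole, a five-membered ring of four nitrogen atoms and one carbon atom. Going round that ring, N6 stands between C1 and N7, while the other way from C1 to N7 runs through N3 and then N5. Two bonds break in this step: C1-N3 and N7-N5. These are the two ring bonds that tie the pair N3 and N5 to the remaining ring atoms. That pair leaves as `[N:5]#[N:3]`, and N5-N3, a ring bond on the left side, is the triple bond of dinitrogen on the right side. No bond forms between atoms that are apart in the reactant.

What remains of the ring is the open chain of C1, N6 and N7 in `O=[N+]([O-])c1ccc([N-:7][N+:6]#[C:1]c2ccccc2)cc1`. C1-N6, a ring bond on the left side, is drawn there as a triple bond. C1 keeps its phenyl group, and N7 keeps its nitrophenyl group and its link to N6. The chain therefore has the phenyl group at its carbon end and the nitrophenyl group at its nitrogen end. As drawn, N6 carries a formal positive charge and N7 a formal negative charge in the nitrile imine, whereas the reactant is drawn with neither charge on these two atoms. The formal charges of the nitro group are drawn the same on both sides.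

At B3LYP-D3(BJ)/def2-SVP in the gas phase: electronic energies, counted from the minimum at the reactant end of the path; a bond's progress is the share made of its change in Wiberg bond order between the path's two ends. This step's barrier is 35.7 kcal/mol and its reaction energy +14.2 kcal/mol. The saddle point in numbers: C1-N3 1.78 Å (bond order 0.52) and N7-N5 2.23 Å (bond order 0.27). On the mean the two breaking bonds have come 69% of their way at the saddle point; the 74 steps of its class computed alike show a median of 68%, eight of ten between 67% and 71%: this step lies inside that span. Halved at the median of their reaction energies, +20.4 kcal/mol, these steps show a median of 68% at the saddle points of the less uphill half and of 69% in the other half: in this class the two halves do not part clearly; this step is of the less uphill half. Beside two other classes computed alike, from the most downhill on, each with its median reaction energy and the median of how far the bonds have come at its saddle points: a Diels-Alder reaction with an alkyne as the dienophile, 78 steps: -54.9 kcal/mol, 29%; a propargyl Claisen-type [3,3]-sigmatropic rearrangement to an allene, 120 steps: -24.9 kcal/mol, 38%; this step's class, 74 steps: +20.4 kcal/mol, 68%.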